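A: On seeing `N[C:4]1=[CH:2][CH:1]1[CH3:8]>>N[C:4]1([CH3:8])[CH:2]=[CH:1]1`, the forecaster thought of a methyl group sliding around a three-membered ring.

B: What can be read straight off the drawing?

A: In the reactant the methyl carbon C8 sits on the saturated ring carbon C1, while C4 carries the amino group and is doubly bonded to C2. In the product C4 bears both the amino group and the methyl group. C8-C4 forms and C1-C8 breaks; C1-C2 rises to a double bond and C4-C2 drops to a single bond.

B: How did the forecaster picture the saddle point?

A: The forecaster pictured C8 lying between C1 and C4, partly bonded to both.

B: What cost did that suggest?

A: The forecaster reasoned that a neutral closed-shell ring should pay dearly for this shift. A saturated carbon would have to move with its bonding pair through a geometry partly bonded to either partner, and the ring should offer no relief on the way.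

B: Any help from the substituent?

A: The amino group on C4 was thought to be the only help. Its lone pair should feed the electron-deficient ring framework at the saddle point, and that should trim the cost by a small amount. The forecaster still expected a costly step.

B: And the geometry?

A: The forecaster expected C8 to sit roughly symmetrically, with both partial bonds stretched and C1-C8 a little the shorter of the two. It concluded that the saddle point should stand centrally along the path.

B: Energy first, then.

A: The level is ωB97M-V/def2-TZVP//B3LYP-D3(BJ)/def2-SVP in the gas phase and the energies are given in electronic energy, unless something else is named; a barrier is counted from the minimum at the reactant end of the path. In the calculation, the barrier in electronic energy above the minimum at the reactant end of the path in the gas phase, always with the saddle point and the minima on both sides as optimised at B3LYP-D3(BJ)/def2-SVP, comes to 82.0 kcal/mol at B3LYP-D3(BJ)/def2-SVP, 86.2 kcal/mol at M06-2X/def2-TZVP and 86.4 kcal/mol at ωB97M-V/def2-TZVP. The blind forecast of 52.0 kcal/mol for the barrier in electronic energy above the minimum at the reactant end of the path at ωB97M-V/def2-TZVP//B3LYP-D3(BJ)/def2-SVP in the gas phase was 34.4 kcal/mol too low.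

B: How do the two ends of the path compare?

A: Next comes a reaction energy of 5.8 kcal/mol in electronic energy between the minima at the two ends of the path at ωB97M-V/def2-TZVP//B3LYP-D3(BJ)/def2-SVP in the gas phase.

B: Take the breaking bond.

A: The optimised geometries have C1-C8 measuring 1.52 Å at the reactant end of the path and C1-C8 measuring 2.35 Å at the transition state. The forecast of 1.95 Å for C1-C8 was 0.40 Å too short.

B: The forming bond?

A: Computed geometries put C8-C4 measuring 1.53 Å at the product end of the path beside C8-C4 measuring 2.27 Å at the transition state. The forecast of 2.05 Å for C8-C4 was 0.22 Å too short. Side by side, C8-C4 at the transition state, 2.27 Å, is shorter than C1-C8, 2.35 Å. The guess that C1-C8 would be the shorter of the two did not hold.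

B: What of the charges on the ring and the methyl carbon?

A: For these, bond orders are Wiberg bond orders in the IAO basis and charges are IAO charges, at B3LYP-D3(BJ)/def2-SVP. The migrating carbon appears as C8 with a charge of -0.39 e at the reactant end of the path and C8 with a charge of -0.65 e at the transition state. C4 comes next, with C4 with a charge of 0.11 e at the reactant end of the path and C4 with a charge of 0.23 e at the transition state. C1 completes the set, with C1 with a charge of -0.09 e at the reactant end of the path and C1 with a charge of -0.02 e at the transition state.

B: How far has each bond come?

A: The calculation has a C8-C4 bond order of 0.24 and a C1-C8 bond order of 0.20. Around the ring stand a C1-C2 bond order of 1.33 and a C4-C2 bond order of 1.06. C1-C8 has made 82% of its change in bond order, and C8-C4 has made 23% of its change in bond order.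

B: And the sequence along the path?

A: Along the path C8-C4 lags behind C1-C8, and the path runs in one stage.

B: Where does the saddle point stand overall?

A: On average the two forming and breaking bonds stand at 53% of their change in bond order at the transition state. The blind forecast that the transition state would be central holds: the transition state is central.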